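Notes on this one start with the groups around the reacting atoms, all readable from the drawing: `CCO[C:7]([N:9](C)[CH2:4][CH:1]=[CH2:6])=[CH2:8]>>CCO/[C:7](=[N:9]/C)[CH2:8][CH2:6][CH:1]=[CH2:4]`. As drawn, from left to right, this step is a Claisen-type [3,3]-sigmatropic rearrangement of an allyl vinyl or allyl aryl ether, sulfide or amine. In the reactant, C7 carries an ethoxy group and N9, and a double bond joins it to C8, a methylene end. N9 also carries a methyl group and an allyl chain: C4 is the methylene bound to N9, C1 is the methine, and C6 is the methylene end double-bonded to C1. C8 and C6, the two carbons that end up bonded, each carry two hydrogens as drawn. The new bond C8-C6 forms and N9-C4 breaks. C7-N9 rises to a double bond, and C8-C7 drops to a single bond. In the allyl part, C4-C1 rises to a double bond and C1-C6 drops to a single bond. The product is an open chain with C4 as its methylene end, and the ethoxy group and the methyl group on N9 are drawn on opposite sides of the C7-N9 double bond. At the saddle point the reacting atoms form a ring of six atoms, in a chair. Every barrier is taken from the reactant at its lowest located minimum; the barriers told here are electronic energies, all at B3LYP-D3(BJ)/def2-SVP; every structure stays as optimised in the gas phase; a solvent model changes the energy alone. This step's barrier stands at 31.9 kcal/mol in the gas phase and at 32.1 kcal/mol in a conductor-like polarizable continuum model of toluene: the change of medium shifts the barrier by +0.2 kcal/mol. Across the 2,229 steps counted in this class, eight of ten shifts lie from -1.1 kcal/mol to -0.1 kcal/mol, around a median of -0.6 kcal/mol; this step is one of the counted; it lies above that span. If a further step of this class is in question, the barrier in the conductor-like model of toluene is estimated as the one in the gas phase less 0.6 kcal/mol, in most cases within 0.5 kcal/mol (so far does the span reach from its median); the margin is on the shift alone, not on how true the continuum model is; with 0.5 kcal/mol of margin on 0.6 kcal/mol, eight cases of ten share the sign of the shift, while its size runs from -1.1 kcal/mol to -0.1 kcal/mol. On the present step 31.9 kcal/mol less 0.6 kcal/mol comes out at 31.3 kcal/mol, and the calculation in the conductor-like model of toluene has 32.1 kcal/mol; the two lie 0.8 kcal/mol apart, outside the margin; had nothing been taken off, only 0.2 kcal/mol would lie between the two: this step is served better without the rule.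

How often such an estimate holds was counted on some computed cases of the class; for further cases it may hold less often.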